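Which groups sit at the reacting atoms of `[H]/N=[CH:6]\[C@@H:3](C)[CH:5]=O>>C[CH:3]=[C:5]=O.N=[CH2:6]`? One carbon, C3, carries both an aldehyde group and an imine group, and it also bears a methyl group and a hydrogen. As drawn, C3 is a stereocentre. A carbon-hydrogen bond forms, a carbon-carbon bond breaks, a carbon-hydrogen bond breaks and a carbon-carbon single bond becomes a double bond: this step and the other members of its class, steps that start from one molecule, taken from two public data sets and computed anew, share this pattern of bonds. The class takes in which changing bonds share an atom and leaves out all else in a structure; in size the members go up to 10 non-hydrogen atoms.

Which atom is which in those two groups? C5 is the aldehyde carbon, with a double bond to oxygen and with H5 as its hydrogen. C6 is the imine carbon, with a double bond to a nitrogen that bears a hydrogen of its own, and with one hydrogen on C6 itself.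

What becomes of H5? C5-H5 breaks and C6-H5 forms, so the hydrogen passes from the aldehyde carbon to the imine carbon.

What becomes of the carbon chain? C3-C6 breaks in the same step, and the one molecule parts into two. At the saddle point C3, C5, H5 and C6 form a ring of four atoms.

What is new in the two products? C3-C5 rises to a double bond in `C[CH:3]=[C:5]=O`, methylketene, where C3 now bears the methyl group and one hydrogen, and C5 bears the oxygen and no hydrogen. In `[CH2:6]=N`, methanimine, C6 now bears two hydrogens, one of them the former H5.

B3LYP-D3(BJ)/def2-SVP for energies, geometries and harmonic frequencies alike, an ideal gas at 298.15 K and 1 atm; in this class one molecule passes through the saddle point, and barriers count from the minimum at the reactant end of the path. Three terms lead from the electronic barrier to the free energy of activation: zero-point energy, thermal enthalpy, and minus the temperature times the entropy, each as a change. This step has an electronic barrier of 72.7 kcal/mol; in free energy it stands at 68.4 kcal/mol: a correction of -4.3 kcal/mol. One molecule keeps its translation and nearly all its rotation: the entropy term alone comes to -0.1 kcal/mol. Among 270 steps of this class the correction runs from -6.1 kcal/mol to -2.0 kcal/mol in four cases of five, with -3.1 kcal/mol as its median; the step told here lies inside that range. For a further step of the class: its electronic barrier less 3.1 kcal/mol, margin 3.0 kcal/mol: enough in at least four of five counted steps. Here: 69.6 kcal/mol with the median correction, 68.4 kcal/mol by the calculation: 1.2 kcal/mol apart, inside the margin. This step's electronic barrier is better taken from ωB97M-V/def2-TZVP, which on the same geometries gives 80.3 kcal/mol.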